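`C[C:2]1=[C:1](Br)[C@@:3]2(C(F)(F)F)[C:9](=O)[O:8][C@@H:10]1[CH:6]=[CH:4]2`

A: Start with the groups on the drawing. C3 is a bridgehead that bears the trifluoromethyl group, and its neighbour C1 bears the bromine. C2 carries a methyl group, and the other bridgehead, C10, has one hydrogen and the ring oxygen O8. The lactone bridge runs from C3 through C9 and O8 to C10.

B: Write the step down before we argue about it.

A: Here it is: `C[C:2]1=[C:1](Br)[C@@:3]2(C(F)(F)F)[C:9](=O)[O:8][C@@H:10]1[CH:6]=[CH:4]2>>O=[C:9]=[O:8].C[c:2]1[cH:10][cH:6][cH:4][c:3](C(F)(F)F)[c:1]1Br`

B: What kind of step do we have?

A: As drawn, from left to right, this step is a retro-Diels-Alder loss of carbon dioxide from the bicyclic adduct of a 2-pyrone and an alkyne.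

B: Which bonds are involved as drawn?

A: Two bonds break, C3-C9 and C10-O8, and the drawing shows no bond forming. The carbocycle through C1, C2, C10, C6, C4 and C3 has six members and keeps them all.

B: What would one expect of the barrier from that alone?

A: The forecaster reasoned that the benzene ring taking shape should already help at the saddle point. It thought that this should keep the barrier down.

B: And the overall energy of the step?

A: The forecaster expected the step to run downhill. It reasoned that a new benzene ring, relief of the bridged skeleton and the stable carbon dioxide molecule should drive it.

B: Then we need a convention for the numbers.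

A: Energies are given in electronic energy at ωB97M-V/def2-TZVP//B3LYP-D3(BJ)/def2-SVP in the gas phase, unless something else is named, and a barrier is counted from the reactant at its lowest located minimum.

B: How high is the climb?

A: The calculation finds a barrier in electronic energy above the reactant at its lowest located minimum at ωB97M-V/def2-TZVP//B3LYP-D3(BJ)/def2-SVP in the gas phase that comes to 21.0 kcal/mol. The blind forecast of 27.0 kcal/mol for the barrier in electronic energy above the reactant at its lowest located minimum at ωB97M-V/def2-TZVP//B3LYP-D3(BJ)/def2-SVP in the gas phase lies 6.0 kcal/mol over the calculated value.

B: Now take the kinds of energy one at a time.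

A: Next comes a barrier in electronic energy with zero-point energy above the reactant at its lowest located minimum at ωB97M-V/def2-TZVP//B3LYP-D3(BJ)/def2-SVP in the gas phase that comes to 19.2 kcal/mol.

B: What does the enthalpy of activation stand for?

A: It is the heat taken up on the way to the saddle point, with vibrations and thermal motion included. For this step the calculation arrives at a barrier in enthalpy above the reactant at its lowest located minimum at ωB97M-V/def2-TZVP//B3LYP-D3(BJ)/def2-SVP in the gas phase that comes to 19.4 kcal/mol.

B: And free energy?

A: The harmonic treatment yields a barrier in free energy (harmonic, 1 atm) above the reactant at its lowest located minimum at ωB97M-V/def2-TZVP//B3LYP-D3(BJ)/def2-SVP in the gas phase that comes to 18.5 kcal/mol. The other treatment of the vibrations yields a barrier in free energy (low modes after Grimme, 1 atm) above the reactant at its lowest located minimum at ωB97M-V/def2-TZVP//B3LYP-D3(BJ)/def2-SVP in the gas phase that comes to 18.9 kcal/mol.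

B: What about the standard state?

A: Here the two treatments come to a barrier in free energy (harmonic, 1 M) above the reactant at its lowest located minimum at ωB97M-V/def2-TZVP//B3LYP-D3(BJ)/def2-SVP in the gas phase that comes to 18.5 kcal/mol, and to a barrier in free energy (low modes after Grimme, 1 M) above the reactant at its lowest located minimum at ωB97M-V/def2-TZVP//B3LYP-D3(BJ)/def2-SVP in the gas phase that comes to 18.9 kcal/mol.

B: Is there another place to start the count?

A: The end of the path on the reactant side is a starting point of its own. Counted from there, the step shows a barrier in electronic energy above the minimum at the reactant end of the path at ωB97M-V/def2-TZVP//B3LYP-D3(BJ)/def2-SVP in the gas phase that comes to 21.0 kcal/mol.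

B: Where does the step lead?

A: The step has a reaction energy in electronic energy between the minima at the two ends of the path at ωB97M-V/def2-TZVP//B3LYP-D3(BJ)/def2-SVP in the gas phase that comes to -48.7 kcal/mol. The calculation also holds a reaction energy in electronic energy between the minima at the two ends of the path at B3LYP-D3(BJ)/def2-SVP in the gas phase that comes to -53.7 kcal/mol. The step further shows a reaction energy in electronic energy between the separate, relaxed molecules of the two sides at ωB97M-V/def2-TZVP//B3LYP-D3(BJ)/def2-SVP in the gas phase that comes to -45.3 kcal/mol. The blind forecast of -52.0 kcal/mol for the reaction energy in electronic energy between the separate, relaxed molecules of the two sides at ωB97M-V/def2-TZVP//B3LYP-D3(BJ)/def2-SVP in the gas phase lies 6.7 kcal/mol under the calculated value.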